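`[CH:6]#[N+:7][O-:5].C[C:3](C)=[CH:8]Cl`

I start with the ring. Five reacting atoms close it at the saddle point: O5, N7, C6, C8, C3. Three come from `[CH:6]#[N+:7][O-:5]`, where O5 bears the negative formal charge, N7 the positive one, and C6 carries a hydrogen. Two come from `C[C:3](C)=[CH:8]Cl`, where C3 holds the two methyl groups and C8 holds the chlorine.

Now the bonds. C6-C8 forms. O5-C3 forms. That ties the carbon end of the three-atom partner to the chlorinated carbon, and the oxygen end to the dimethyl carbon. C8-C3 drops to a single bond. C6-N7 is drawn triple on the left side and double in `C[C:3]1(C)[O:5][N:7]=[CH:6][C@H:8]1Cl`. The product is a five-membered ring as drawn, with the chlorine on the stereocentre C8. Good, the step is clear.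

Next, the energies. I fix the convention at once: unless something else is named, an energy here is an electronic energy at B3LYP-D3(BJ)/def2-SVP in the gas phase, and a barrier is counted from the separated molecules. The saddle point and the minima on both sides were optimised at B3LYP-D3(BJ)/def2-SVP. Every other level is a single point on those geometries.

My questions. What does the dispersion term do to the barrier? What does each other level do to the barrier, seen from the geometry's own level? And how high is the barrier at each one?

I take the dispersion term as my starting point. The calculation finds that at B3LYP-D3(BJ)/def2-SVP, in electronic energy, the D3(BJ) dispersion term lowers the barrier, counted from the separated molecules, by 6.2 kcal/mol.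

Then I go through the other levels by name, and this level has another basis set as well. Here, set against B3LYP-D3(BJ)/def2-SVP, M06-2X/6-311+G(d,p)//B3LYP-D3(BJ)/def2-SVP raises the barrier, counted from the separated molecules, by 4.2 kcal/mol, both in electronic energy in the gas phase.

Then the third functional name, with the basis set of the geometry. In this case, set against B3LYP-D3(BJ)/def2-SVP, ωB97X-D/def2-SVP//B3LYP-D3(BJ)/def2-SVP raises the barrier, counted from the separated molecules, by 4.2 kcal/mol, both in electronic energy in the gas phase.

The same name again, now with the other basis set. For this one, set against B3LYP-D3(BJ)/def2-SVP, ωB97X-D/def2-TZVP//B3LYP-D3(BJ)/def2-SVP raises the barrier, counted from the separated molecules, by 6.8 kcal/mol, both in electronic energy in the gas phase.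

Those are the shifts. Now the barriers themselves, in one pass: with the saddle point and the minima on both sides kept as optimised at B3LYP-D3(BJ)/def2-SVP, the barrier in electronic energy above the separated molecules in the gas phase comes to 12.1 kcal/mol at B3LYP-D3(BJ)/def2-SVP, 18.3 kcal/mol at B3LYP/def2-SVP, 16.3 kcal/mol at M06-2X/6-311+G(d,p), 16.3 kcal/mol at ωB97X-D/def2-SVP and 18.9 kcal/mol at ωB97X-D/def2-TZVP.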